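`C[C:1](=[CH2:7])[O:5][CH2:8]/[CH:2]=[CH:4]/Cl>>C[C:1]([CH2:7][C@H:4](Cl)[CH:2]=[CH2:8])=[O:5]`

`C[C:1](=[CH2:7])[O:5][CH2:8]/[CH:2]=[CH:4]/C(F)(F)F>>C[C:1]([CH2:7][C@@H:4](C(F)(F)F)[CH:2]=[CH2:8])=[O:5]`

Taken from left to right as drawn, the one reaction is a Claisen-type [3,3]-sigmatropic rearrangement of an allyl vinyl or allyl aryl ether, sulfide or amine and so is the other.

The chloro member and the trifluoromethyl member share one frame. On the left-hand side of each stands an open-chain ether in which O5 links C1 and C8. C1 carries a methyl group and is double-bonded to the methylene end C7; C8 is a methylene joined to C2, and C2 is double-bonded to C4. On the right-hand side of each stands an open-chain ketone, with O5 on C1 and a chain running through C7 and C4 to a vinyl group made up of C2 and C8. In both reactions the right-hand side has a C7-C4 bond that the left-hand side lacks, and the O5-C8 bond is gone. C1-O5 rises to a double bond, and so does C8-C2. C7-C1 drops to a single bond, and so does C2-C4. The one group that is changed is the one on C4: a chlorine atom in the chloro member, a trifluoromethyl group in the trifluoromethyl member. On each side that group sits directly on C4, an atom whose bonds change. On the left-hand side C4 is an alkene carbon; on the right-hand side it is bonded to C7, C2, the group and a hydrogen.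

A difference of 1.0 kcal/mol or less is too close to call; above that, the lower reaction energy is the more negative or less positive one; a reaction energy is, for both members, the difference between the reactant and the product, each at its lowest located minimum, left-hand side subtracted from right-hand side; neither the kind of energy nor the medium changes: each number is an electronic reaction energy in the gas phase; at neither level is a structure relaxed again: reactants and products stand as optimised at B3LYP-D3(BJ)/def2-SVP.

For the reaction energy at B3LYP-D3(BJ)/def2-SVP the calculation returns -19.6 kcal/mol for the chloro member and -21.8 kcal/mol for the trifluoromethyl member, so that the trifluoromethyl member lies 2.2 kcal/mol lower.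

At ωB97M-V/def2-TZVP, -20.1 kcal/mol is computed as the reaction energy of the chloro member, -21.9 kcal/mol as that of the trifluoromethyl member, so that the trifluoromethyl member lies 1.8 kcal/mol lower.

On paper, the trifluoromethyl member's reaction forwards and the chloro member's backwards add up to an exchange, whose energy is the trifluoromethyl member's reaction energy less the chloro member's.

Between B3LYP-D3(BJ)/def2-SVP and ωB97M-V/def2-TZVP the shifts in reaction energy are -0.5 kcal/mol for the chloro member, -0.1 kcal/mol for the trifluoromethyl member; the difference between the two changes by 0.4 kcal/mol, from -2.2 kcal/mol to -1.8 kcal/mol.

In this class, where 1,459 pairs of 1,490 reactions are counted, signs aside, the median is 1.1 kcal/mol for a reaction energy's shift and 0.7 kcal/mol for a difference's change, and 1.5 kcal/mol bounds the change in eight pairs out of ten; ranking is possible at B3LYP-D3(BJ)/def2-SVP for 1,071 pairs: at ωB97M-V/def2-TZVP the ranking comes out the same in 929, opposite in 1, too close to call in 141; that count includes this pair.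

Given a further pair from this class, the difference at B3LYP-D3(BJ)/def2-SVP serves as the estimate at ωB97M-V/def2-TZVP, to within 1.5 kcal/mol eight times out of ten; the lower member stays the lower in 929 of 1,071 pairs that can be ranked; for a single reaction energy the median shift is 1.1 kcal/mol, above the difference's 0.7 kcal/mol yet under two times that; what is measured is the change of level, not the error of either level.

In this pair the difference changes by 0.4 kcal/mol, within the rule's 1.5 kcal/mol; at B3LYP-D3(BJ)/def2-SVP as at ωB97M-V/def2-TZVP, the lower reaction energy belongs to the trifluoromethyl member.

How often such an estimate holds was counted on some computed cases of the class; for further cases it may hold less often.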